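Here is the step as drawn, and you can read off which groups sit at the reacting atoms: `C/[N:9]=[CH:3]/[O:8][C:5](=O)C1CC1>>C[N:9]([CH:3]=[O:8])[C:5](=O)C1CC1`. As drawn, from left to right, this step is a Mumm rearrangement. What sits on N9 on the left? You see a methyl group and a double bond to C3. C3 carries one hydrogen and a single bond to O8, and O8 is tied to C5, the carbon of an acyl group. C5 bears a carbonyl oxygen and a cyclopropyl ring, a ring of three carbons. And the right side? The product is an imide: N9 carries three carbons, those of the methyl group, the formyl group and the acyl group. C3 is the formyl carbon, and O8 is its oxygen. Which bonds change? N9-C5 forms, and O8-C5 breaks. C3-O8 rises to a double bond, and C3-N9 drops to a single bond. Both levels are run on one set of geometries, from B3LYP-D3(BJ)/def2-SVP; electronic energies in the gas phase are used throughout; reaction energies are differences between the reactant and the product, each at its lowest located minimum. From B3LYP-D3(BJ)/def2-SVP to B3LYP-D3(BJ)/def2-TZVP this step's reaction energy goes from -22.0 kcal/mol to -19.8 kcal/mol: the reaction energy shifts by +2.2 kcal/mol. Over 147 counted steps of this class, the median shift is +2.1 kcal/mol, with eight of ten between +1.2 kcal/mol and +2.8 kcal/mol; among those counted, this step lies inside that span. Given a further step of the class, the reaction energy at B3LYP-D3(BJ)/def2-TZVP is estimated as the one at B3LYP-D3(BJ)/def2-SVP plus 2.1 kcal/mol, give or take 0.9 kcal/mol, that span's farthest reach from its median; the margin tells how well the one level can stand in for the other in this class, not how accurate either is. Applied to this step, the rule turns -22.0 kcal/mol into -19.9 kcal/mol (plus 2.1 kcal/mol), where B3LYP-D3(BJ)/def2-TZVP gives -19.8 kcal/mol; 0.1 kcal/mol apart, inside the margin.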